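How far is the barrier of this step corrected, and what margin do I keep on a further step of its class?

Start with the drawing, `O=[C:6]=[C:5](F)F.FC(F)(F)[C:4]#[CH:8]>>O=[C:6]1[C:5](F)(F)[C:4](C(F)(F)F)=[CH:8]1`, and with what sits on the reacting atoms. In `O=[C:6]=[C:5](F)F`, C5 carries two fluorine atoms and a double bond to C6, and C6 carries a double bond to the oxygen atom. In `FC(F)(F)[C:4]#[CH:8]`, a triple bond joins C4 and C8; C4 bears the trifluoromethyl group and C8 bears a hydrogen atom.

As drawn, from left to right, this step is a [2+2] cycloaddition of a ketene with an alkyne to a cyclobutenone.

Two bonds form, and each joins a carbon of one molecule to a carbon of the other. C5-C4 links the carbon with the two fluorine atoms to the alkyne carbon with the trifluoromethyl group. C6-C8 links the carbon with the oxygen atom to the alkyne carbon with the hydrogen atom. C5-C6 drops to a single bond, and C8-C4 drops to a double bond. What is new in `O=[C:6]1[C:5](F)(F)[C:4](C(F)(F)F)=[CH:8]1` is a four-membered ring of carbon atoms, with C8-C4 as its double bond and C6 as its carbonyl carbon.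

In this class two molecules meet at the saddle point; its barriers here are measured from the separated molecules, at B3LYP-D3(BJ)/def2-SVP, on that level's own geometries and harmonic frequencies, each gas ideal at 1 atm, 298.15 K. Zero-point energy, thermal enthalpy and entropy all change on the way up; the first two changes, and minus the temperature times the third, make the electronic barrier a free energy of activation. This step's barrier: 8.3 kcal/mol in electronic energy, 19.1 kcal/mol in free energy; the correction is +10.8 kcal/mol. Two molecules become one unit at the saddle point, so free motion turns into vibration: the entropy term alone comes to +10.9 kcal/mol. Counted over 73 of the class's steps, the correction has a median of +12.0 kcal/mol; the middle four fifths reach from +10.2 kcal/mol to +13.5 kcal/mol; the step told here lies inside that range. On a further step of the class add 12.0 kcal/mol to the electronic barrier and keep a margin of 1.8 kcal/mol: that held in at least four of five counted steps. Checked on this step itself: 20.3 kcal/mol from the rule, 19.1 kcal/mol from the calculation, a distance of 1.2 kcal/mol, inside the margin.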